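The forecaster saw the two structures and the bonds that change, and no number of the calculation. The reaction as drawn is `n1c(cccc1C#CCOc1c[n:7]cc(C(=O)OC)c1)C.[Br:1][CH2:9]c1ccc(cc1)F>>c1(OCC#Cc2cccc(C)n2)cc(C(=O)OC)c[n+:7]([CH2:9]c2ccc(cc2)F)c1.[Br-:1]`. What happens here is a substitution of halide by a pyridine-type nitrogen. The substrate holds two pyridine rings: N7 belongs to the ring that bears the ester group, and the other ring carries a methyl group. C9 is the methylene carbon of the fluorobenzyl bromide, bonded to Br1 and to the fluorinated benzene ring. The bond N7-C9 forms and C9-Br1 breaks. Neither reactant carries a formal charge; the products are a cation with a formal positive charge on N7 and the bromide anion.

The forecaster reasoned that N7 would attack C9 from behind and expel bromide in one step. It reasoned that the transition state would have to carry the separation of opposite charges unaided. Such a transition state should lie late, with the carbon-bromine bond strongly stretched. The forecaster expected a looser structure at a benzylic carbon, with both partial bonds somewhat long. It reasoned that the benzylic ring should stabilise the nearly planar carbon at the saddle point. The forecaster thought the para fluorine should have a small effect because its influences would largely cancel. The ester group was thought to weaken the nucleophile and raise the barrier. The forecaster judged that the propargyl ether oxygen should withdraw slightly too. It reasoned that the large substrate could offer some stabilisation through dispersion and through contacts between bromide and ring hydrogens. The forecaster reasoned that joining two molecules should add an entropy cost to the electronic barrier. It guessed a free energy barrier and a length for each of the two changing bonds, N7-C9 and C9-Br1.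

Both energies and geometries were computed with a neural network potential named OrbMol v2. Throughout, gas-phase free energy (low modes treated after Grimme, at 298 K and 1 atm) is meant, counted from the separate molecules, unless said otherwise. For this step the calculation finds a 37.1 kcal/mol barrier. The blind forecast of 30.0 kcal/mol for the barrier came out 7.1 kcal/mol too low. One initial conformer underlies the barrier.

Now the geometry. The reactant side has C9-Br1 at 1.96 Å at the reactant end, and the product side has N7-C9 at 1.49 Å at the end of the path. Here, Wiberg bond orders and charges are from GFN2-xTB. The saddle point shows a bond order of 0.38 for N7-C9 at the saddle point and a bond order of 0.44 for C9-Br1. Its forming bond comes out with N7-C9 of length 1.92 Å in the transition structure. The forecast of 2.03 Å for N7-C9 lay 0.11 Å too long. Its breaking bond comes out with C9-Br1 at 2.58 Å in the transition state. The guess of 2.55 Å for C9-Br1 came out 0.03 Å too short. The potential imitates ωB97M-V with def2-TZVPD.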